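Look at the reactant with me, `[H]/N=[C:1](\[CH:3]=O)[C:7]1=[CH:8]C1`, and take stock of what sits where. C1 is the carbon of an imine, doubly bonded to a nitrogen that carries a hydrogen. On C1 hangs the formyl group, whose carbon is C3. The other neighbour of C1 is C7, a member of a three-membered ring, and inside that ring C7 is doubly bonded to C8; a methylene group completes the ring. Now the product, `N=[C:1]=[C:7]1C[CH:8]1[CH:3]=O`. Where has the formyl group gone? It sits on C8. So C3-C8 forms and C1-C3 breaks. As drawn, C1-C7 rises to a double bond and C7-C8 drops to a single bond. The reacting atoms C1, C7, C8 and C3 make up a ring of four atoms at the transition state.

What would one expect from these structures alone? A forecaster reasoned that the formyl carbon would bridge C1 and C8 while it travels. The forecaster thought that the carbonyl carbon could take up electron density while the old bond loosens, so it pictured a single bridging arrangement with no free fragment on the way. It reasoned that a bond to carbon must be given up and the migrating carbon must bridge, and its guessed barrier followed from that thought. The forecaster argued that the formyl carbon must be freed to reach across, so it expected C1-C3 to change before C3-C8. It expected the transition state to be central, and it expected the motion to run in one stage with no plateau.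

Now walk along the path yourself. Two conventions come before any number. For the energies, the level is B3LYP-D3(BJ)/def2-SVP in the gas phase and the energies are given in electronic energy, unless something else is named; a barrier is counted from the minimum at the reactant end of the path. For the bonds, by bond order is meant the Wiberg bond order in the IAO basis.

Where do you look on the way up? Keep your eye on the formyl carbon and its two partners, C1 and C8. In the calculation, at 51% of the stretch of the path in which the bonds change the electronic energy at B3LYP-D3(BJ)/def2-SVP in the gas phase is 48.2 kcal/mol above the minimum at the reactant end of the path, with C3-C8 at 2.11 Å (bond order 0.26), C1-C3 at 1.72 Å (0.69).

How high is the top? The computed path passes over a 55.2 kcal/mol barrier in electronic energy above the minimum at the reactant end of the path at B3LYP-D3(BJ)/def2-SVP in the gas phase. Right beside it stands a 56.3 kcal/mol barrier in electronic energy above the minimum at the reactant end of the path at ωB97M-V/def2-TZVP//B3LYP-D3(BJ)/def2-SVP in the gas phase. On the height, the blind forecast of 30.0 kcal/mol for the barrier in electronic energy above the minimum at the reactant end of the path at B3LYP-D3(BJ)/def2-SVP in the gas phase was 25.2 kcal/mol too low.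

And where on the path is that top? The transition state lies at 62% of the stretch of the path in which the bonds change. The blind forecast that the transition state would be central holds: judged by how far the bond changes have come, the transition state is central.

Which of the two bonds to C3 moves when? Regarding the sequence, the forecast that C1-C3 would change before C3-C8 along the path does not hold: along the path C1-C3 and C3-C8 change together.

Is there any pause along the way? The forecast that the path would run in one stage holds: along the path the bonds change in one stage.

Go on to the product end and look once again at the same two distances from C3. There, at 98% of the stretch of the path in which the bonds change the electronic energy at B3LYP-D3(BJ)/def2-SVP in the gas phase is 9.9 kcal/mol above the minimum at the reactant end of the path, with C3-C8 at 1.55 Å (bond order 0.94), C1-C3 at 2.31 Å (0.07).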